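`O=[S:1]1(=O)[CH2:8][CH:5]=[CH:9][C@@H:4]1c1ncco1>>O=[S:1]=O.c1coc(/[CH:4]=[CH:9]/[CH:5]=[CH2:8])n1`

`O=[S:1]1(=O)[CH2:8][CH:5]=[CH:9][C@H:4]1c1ccc(Br)cc1>>O=[S:1]=O.Brc1ccc(/[CH:4]=[CH:9]/[CH:5]=[CH2:8])cc1`

Read from left to right, both reactions drawn here are of one class: each is a cheletropic loss of sulfur dioxide from a 3-sulfolene to a diene.

Note to self: the core is the same in the oxazol-2-yl member and the 4-bromophenyl member. Each starts from a five-membered ring of S1, C8, C5, C9 and C4, with two oxygens on S1 and a double bond between C5 and C9. C8 is a methylene carbon; C4 carries one hydrogen and one substituent. Two bonds break, C8-S1 and C4-S1, and none forms as drawn, so S1 leaves the ring with its two oxygens as sulfur dioxide. In the remaining carbon chain, C5-C9 drops to a single bond, while C8-C5 and C9-C4 each rise to a double bond. The one group changed is the substituent on C4, so it stands directly on a reacting atom. In the oxazol-2-yl member it is an oxazole ring, joined through the carbon between its oxygen and its nitrogen. In the 4-bromophenyl member it is a benzene ring with bromine para to the bond to C4. The second product is an open-chain diene running C8, C5, C9, C4, with a terminal methylene at C8 and the substituent on C4, drawn trans across C9-C4.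

No structure is optimised anew in the solvent model: the geometries are the gas-phase ones; both members' barriers are counted from the reactant at its lowest located minimum; the kind of energy and the level stay the same throughout: electronic energy, at B3LYP-D3(BJ)/def2-SVP; gaps of 1.0 kcal/mol or less are left uncalled.

The oxazol-2-yl member comes to a barrier of 14.6 kcal/mol in the gas phase, the 4-bromophenyl member to one of 15.7 kcal/mol, a gap of 1.1 kcal/mol with the oxazol-2-yl member as the lower.

In a conductor-like polarizable continuum model of toluene, the oxazol-2-yl member has a barrier of 15.0 kcal/mol and the 4-bromophenyl member one of 16.2 kcal/mol; the oxazol-2-yl member's is the lower by 1.2 kcal/mol.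

The change from the gas phase to the conductor-like model of toluene moves the oxazol-2-yl member's barrier by +0.4 kcal/mol and the 4-bromophenyl member's by +0.5 kcal/mol; taken as the 4-bromophenyl member's barrier less the oxazol-2-yl member's, the gap is +1.1 kcal/mol in the gas phase and +1.2 kcal/mol in the conductor-like model of toluene, a move of 0.1 kcal/mol.

Taking the counted pairs of the class together, 397 pairs of 293 reactions, a single barrier moves by a median of 0.6 kcal/mol, the gap of a pair by a median of 0.4 kcal/mol, signs left aside; eight of ten gaps stay within 0.8 kcal/mol; of the 225 pairs whose gap is called in the gas phase, the order in the conductor-like model of toluene is the same in 197, the reverse in none and too close to call in 28; this pair is among those counted.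

Turning to a further pair of the class, the gap in the gas phase stands for the gap in the conductor-like model of toluene, give or take 0.8 kcal/mol in eight cases of ten; a barrier by itself moves by 0.6 kcal/mol in the median, more than a gap (0.4 kcal/mol) but less than twice as far; these numbers leave aside how near the continuum model comes to the truth.

With 0.1 kcal/mol, the move of this pair's gap lies within the allowance of 0.8 kcal/mol; the pair's order holds: the oxazol-2-yl member has the lower barrier in the gas phase and in the conductor-like model of toluene.

How often such an estimate holds was counted on some computed cases of the class; for further cases it may hold less often.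

Outside that comparison, on the same geometries, the more reliable ωB97M-V/def2-TZVP gives gas-phase barriers of 29.0 kcal/mol for the oxazol-2-yl member and 29.4 kcal/mol for the 4-bromophenyl member.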